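In the diene `[CH2:2]=[CH:9]/[CH:4]=[CH:8]/SC` a methylthio group sits on C8, one terminus of the four-carbon chain C8, C4, C9, C2, and the other terminus C2 is an unsubstituted methylene end. In the alkene `[CH2:6]=[CH:7]C(N)=O` the primary amide group sits on C7, and C6 is a methylene end. The product `CS[C@@H:8]1[CH:4]=[CH:9][CH2:2][C@@H:7](C(N)=O)[CH2:6]1` is a six-membered carbocycle. To reach it, C2-C7 forms and C8-C6 forms. C2-C9 and C4-C8 each drop to a single bond, as does C7-C6, while C9-C4 rises to a double bond. The amide-bearing carbon is thus joined to the bare end of the diene, and the sulfur-bearing carbon to the bare end of the alkene. In the optimised saddle point the reacting atoms form a ring of six atoms, with the diene s-cis and the approach exo.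

How high is this one saddle point, and what does that figure depend on? A convention comes before any value: unless something else is named, an energy here is an electronic energy at ωB97M-V/def2-TZVP on geometries from B3LYP-D3(BJ)/def2-SVP in the gas phase, and a barrier is counted from the separated molecules. Under it the calculation finds a barrier in electronic energy above the separated molecules at ωB97M-V/def2-TZVP//B3LYP-D3(BJ)/def2-SVP in the gas phase that comes to 16.7 kcal/mol.

What does each further kind of energy do to this number? Vibrational terms enter next, giving a barrier in electronic energy with zero-point energy above the separated molecules at ωB97M-V/def2-TZVP//B3LYP-D3(BJ)/def2-SVP in the gas phase that comes to 18.9 kcal/mol. Thermal terms then lead to a barrier in enthalpy above the separated molecules at ωB97M-V/def2-TZVP//B3LYP-D3(BJ)/def2-SVP in the gas phase that comes to 17.9 kcal/mol. With the entropy term included, the same saddle point shows a barrier in free energy (harmonic, 1 atm) above the separated molecules at ωB97M-V/def2-TZVP//B3LYP-D3(BJ)/def2-SVP in the gas phase that comes to 32.9 kcal/mol. What changes when soft vibrations are handled in another way? In that other scheme the entropy of every vibration is interpolated between the value of a harmonic oscillator and the value of a free rotor, the softer the vibration the closer to the rotor, while all other vibrational and thermal terms remain harmonic. This variant yields a barrier in free energy (low modes after Grimme, 1 atm) above the separated molecules at ωB97M-V/def2-TZVP//B3LYP-D3(BJ)/def2-SVP in the gas phase that comes to 33.1 kcal/mol. Changing the standard state as well produces a barrier in free energy (low modes after Grimme, 1 M) above the separated molecules at ωB97M-V/def2-TZVP//B3LYP-D3(BJ)/def2-SVP in the gas phase that comes to 31.2 kcal/mol.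

From where is the count taken, given that two partners can associate ahead of the saddle point? With the second starting point, the step has a barrier in electronic energy above the complex of the two partners at ωB97M-V/def2-TZVP//B3LYP-D3(BJ)/def2-SVP in the gas phase that comes to 20.6 kcal/mol. From the same starting point the calculation also yields a barrier in free energy (low modes after Grimme, 1 atm) above the complex of the two partners at ωB97M-V/def2-TZVP//B3LYP-D3(BJ)/def2-SVP in the gas phase that comes to 23.6 kcal/mol. How far apart do the two zeros lie on the surface of the geometry optimisation itself? There, counted from the complex of the two partners the barrier in electronic energy at B3LYP-D3(BJ)/def2-SVP in the gas phase is 7.1 kcal/mol higher than counted from the separated molecules. One caution: in a basis of this size each partner borrows the other's basis functions once the two are close, which lowers the complex and the transition state by a few kcal/mol against the separated molecules (basis-set superposition).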